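`C(Oc1cc2oc(cc(=O)c2c(c1)O)C(=O)O)Cc1c[c:9]c(c(C#N)c1)N(C(C(=O)O)=O)C[CH:7]=[CH2:2]`

The bonds at issue are C2-C9 and C2-C7 in the reaction `C(Oc1cc2oc(cc(=O)c2c(c1)O)C(=O)O)Cc1c[c:9]c(c(C#N)c1)N(C(C(=O)O)=O)C[CH:7]=[CH2:2]>>Oc1cc(OCCc2c[c:9]3[CH2:2][CH:7]CN(C(C(=O)O)=O)c3c(C#N)c2)cc2oc(C(=O)O)cc(=O)c12`. As drawn, the step is a closure of a six-membered ring by an aryl radical onto an allyl group. C2-C9 forms and no bond is drawn as breaking, while C2-C7 becomes single. In the reactant, C9 is the ring carbon with the open valence, C2 is the methylene terminus of the allyl group and C7 is its inner carbon; in the product, the open valence sits on C7. The ring carbon beside C9 bears the nitrogen, which also holds the allyl group and an acid chain with two carbonyl groups. On the other side of that nitrogen-bearing carbon stands the cyano group, and the ether chain stands on the ring with one ring carbon between it and C9.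

How long are C2-C9 and C2-C7 in the transition structure, and how do those lengths compare with the structures on either side? The computed saddle point has a C2-C9 separation of 2.38 Å in the transition structure and C2-C7 measuring 1.34 Å at the transition state. Beside these stand C2-C7 measuring 1.32 Å in the path's first minimum and C2-C7 measuring 1.49 Å at the product end. The new bond comes out with C2-C9 measuring 1.51 Å at the path's product end.

How high is the barrier, and where does the step finish? In what follows, the measure is gas-phase electronic energy, from the minimum on the reactant side. A neural network potential named OrbMol v2 produced the geometries and energies. The calculation returns a barrier that comes to 3.0 kcal/mol. The balance of the step is a reaction energy that comes to -40.7 kcal/mol from start to end of the path. A single initial conformer underlies the barrier. The potential imitates ωB97M-V/def2-TZVPD.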